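`FC(F)[C:3]#[N+:6][S-:8].CO[C:9]1=[CH:2]CCC1=O`

On each of the four members the group that varies sits directly on C3, the carbon end of the linear unit of C3, N6 and S8, and C3 is one of the atoms that takes a new bond. As drawn, N6 carries a formal positive charge and S8 a formal negative charge. The partner is the same throughout: `CO[C:9]1=[CH:2]CCC1=O`. That molecule is a five-membered ring with a ketone and a methoxy group. Its double bond joins C9 and C2. C9 bears the methoxy group and is bonded to the ketone carbon, and C2 bears a hydrogen and is bonded to a ring methylene.

Written out with labels, the difluoromethyl member is `FC(F)[C:3]#[N+:6][S-:8].CO[C:9]1=[CH:2]CCC1=O>>CO[C@@:9]12C(=O)CC[C@@H:2]1[C:3](C(F)F)=[N:6][S:8]2`. In every member C3-C2 forms and S8-C9 forms, and a ring closes through C3, N6, S8, C9 and C2. C2-C9 drops to a single bond. C3-N6, a triple bond as drawn in the reactant, is a double bond in the product. No bond of the drawing breaks. The product holds two five-membered rings that share one edge. Each product keeps its group on C3, and C9 keeps the methoxy group beside the ketone carbon.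

The groups themselves differ as follows. The difluoromethyl member, `FC(F)[C:3]#[N+:6][S-:8]`, has two fluorines on the carbon next to C3. The hydrogen member, `[CH:3]#[N+:6][S-:8]`, has a hydrogen on C3 and no carbon group there. The methyl member, `C[C:3]#[N+:6][S-:8]`, has a carbon next to C3 that bears three hydrogens. The cyanomethyl member, `N#CC[C:3]#[N+:6][S-:8]`, has a methylene next to C3 with a cyano group on it. Three kinds can be told apart on the drawing: hydrogen forms a kind of its own, methyl has a carbon with hydrogens alone, and difluoromethyl and cyanomethyl each have a carbon that bears fluorine or a cyano group. The variation lies at one end of the forming C3-C2 bond. S8 stands two bonds from C3, and nothing differs as drawn at S8 or C9.

From the structures alone one would try to rank the barriers. The forecaster judged that the ketone would make the alkene the electron-poor partner and that the three-atom unit would be the electron-rich one. The group should then act directly at the forming carbon-carbon bond. The forecaster reasoned that the hydrogen member would be the least stabilised and would bend most easily, and that its barrier would be the lowest of the four. The forecaster thought that a methyl group would raise the filled orbitals of the unit and help the interaction with the alkene, but that its added size at C3 would put this member slightly above hydrogen. The forecaster reasoned that the cyanomethyl and difluoromethyl groups would pull electron density from C3 and would weaken that interaction, which would raise the barrier. The two fluorines were expected to pull harder than one cyano group, so the forecaster judged that the difluoromethyl member would stand highest, with the cyanomethyl member just below it.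

For the energies that come next, the level is ωB97M-V/def2-TZVP//B3LYP-D3(BJ)/def2-SVP in the gas phase and the energies are given in electronic energy, unless something else is named; a barrier is counted from the separated molecules. The blind forecast that the barriers would rise in the order the hydrogen member, the methyl member, the cyanomethyl member and the difluoromethyl member does not hold: in rising order of the barrier in electronic energy above the separated molecules at ωB97M-V/def2-TZVP//B3LYP-D3(BJ)/def2-SVP in the gas phase: the difluoromethyl member, 3.3 kcal/mol; the cyanomethyl member, 4.7 kcal/mol; the hydrogen member, 7.7 kcal/mol, and the methyl member, 8.3 kcal/mol, about the same. Across the series the calculation has a range of 5.0 kcal/mol between the lowest and the highest value of the barrier in electronic energy above the separated molecules at ωB97M-V/def2-TZVP//B3LYP-D3(BJ)/def2-SVP in the gas phase in the series. Beside it stands a range of 5.5 kcal/mol between the lowest and the highest value of the barrier in electronic energy above the separated molecules at B3LYP-D3(BJ)/def2-SVP in the gas phase in the series.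

What else changes from member to member? The energy of the whole reaction is one candidate. In rising order of the reaction energy in electronic energy between the separate, relaxed molecules of the two sides at ωB97M-V/def2-TZVP//B3LYP-D3(BJ)/def2-SVP in the gas phase: the difluoromethyl member, -55.2 kcal/mol; the cyanomethyl member, -53.2 kcal/mol; the hydrogen member, -46.9 kcal/mol; the methyl member, -44.6 kcal/mol. Does the reaction energy go along with the barrier here? Among the four members, in every pair that differs in both, the lower barrier in electronic energy above the separated molecules at ωB97M-V/def2-TZVP//B3LYP-D3(BJ)/def2-SVP in the gas phase goes with the lower reaction energy between the separate, relaxed molecules of the two sides.

Now the distances at the transition state. The optimised structures have a C3-C2 distance of 2.27 Å at the transition state of the difluoromethyl member and a C3-C2 distance of 2.22 Å at the transition state of the hydrogen member. Beside these stand a C3-C2 distance of 2.26 Å at the transition state of the cyanomethyl member and a C3-C2 distance of 2.19 Å at the transition state of the methyl member. Does the C3-C2 distance go along with the barrier here? Among the four members, in every pair that differs in both, the lower barrier in electronic energy above the separated molecules at ωB97M-V/def2-TZVP//B3LYP-D3(BJ)/def2-SVP in the gas phase goes with the longer C3-C2 distance at the transition state; in one further pair the barrier differs though that distance does not.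

Now the other new contact. In rising order of the length of S8-C9 at the transition state: the methyl member, 3.03 Å; the cyanomethyl member, 3.15 Å, and the hydrogen member, 3.17 Å, about the same; the difluoromethyl member, 3.26 Å. Does the S8-C9 distance go along with the barrier here? Among the four members, in every pair that differs in both, the lower barrier in electronic energy above the separated molecules at ωB97M-V/def2-TZVP//B3LYP-D3(BJ)/def2-SVP in the gas phase goes with the longer S8-C9 distance at the transition state; in one further pair the barrier differs though that distance does not.

Bond orders come next. Bond orders are Wiberg bond orders in the IAO basis, at B3LYP-D3(BJ)/def2-SVP. The transition state is early in all four members. The two forming bonds have made 16% of their change in bond order on average at the transition state of the difluoromethyl member, and the two forming bonds have made 18% of their change in bond order on average at the transition state of the cyanomethyl member. The two forming bonds have made 20% of their change in bond order on average at the transition state of the hydrogen member, and the two forming bonds have made 22% of their change in bond order on average at the transition state of the methyl member.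

How evenly do the two new bonds change? The calculation has a synchronicity of 0.58 at the transition state of the difluoromethyl member and a synchronicity of 0.60 at the transition state of the hydrogen member. The other two members carry a synchronicity of 0.61 at the transition state of the cyanomethyl member and a synchronicity of 0.64 at the transition state of the methyl member. Bond by bond, at the transition state of the hydrogen member, S8-C9 is less advanced than C3-C2, and at the transition state of the methyl member, S8-C9 is less advanced than C3-C2.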